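How far apart do two kinds of calculation put the barrier of this acetyl shift, and what do I allow for on a next step of its kind?

Start from the drawing: `C[C:9](=O)/[C:7](C)=[N:6]\[CH:3]=[C:1]=[NH:2]>>[H]/[N:2]=[C:1](\[C:9](C)=O)[CH:3]=[N+:6]=[C-:7]C`. In this step, as in every member of its class, a carbon-carbon bond forms, a carbon-carbon bond breaks, a carbon-nitrogen single bond becomes a double bond and a carbon-carbon double bond becomes a single bond; the members are steps that start from one molecule, all from a public data set and recomputed here. For the class it counts which bonds change and which of them share an atom, nothing else in the molecule; no member has more than 9 non-hydrogen atoms.

Look first at the groups around the reacting atoms. C9 is the carbonyl carbon of an acetyl group, bearing a methyl group and a doubly bonded oxygen, and its remaining bond runs to C7. C7 carries a methyl group of its own and a double bond to N6. N6 is singly bonded to C3, which bears one hydrogen. C3 has a double bond to C1, and C1 a double bond to N2, making a cumulated unit that ends in a hydrogen on N2. The reactant is an open chain with no formal charges.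

In this step the acetyl group changes its carbon: C9-C7 breaks and C9-C1 is the new bond. C3-C1 drops to a single bond, and C3-N6 rises to a double bond. At the saddle point C9, C1, C3, N6 and C7 form a ring of five atoms, with N2 outside it. The product is again an open chain: C1 now bears the acetyl group, N6 has a formal positive charge between its two double bonds, and C7, left with its methyl group, has a formal negative charge.

Geometries from B3LYP-D3(BJ)/def2-SVP; on them electronic energies in the gas phase, barriers from the minimum at the reactant end of the path. 41.3 kcal/mol at M06-2X/def2-TZVP, 39.1 kcal/mol at ωB97M-V/def2-TZVP: this step's barrier moves by -2.2 kcal/mol between the two. In its class, 38 steps computed alike, the same change comes to +0.4 kcal/mol in the median and to between -1.2 kcal/mol and +1.5 kcal/mol in eight of ten: this step lies under the lower end of that span. In the median the class hardly moves, by +0.4 kcal/mol: what matters is the allowance; the barrier at ωB97M-V/def2-TZVP of a next step computed alike is estimated by its barrier at M06-2X/def2-TZVP with the class's median added, give or take 1.6 kcal/mol: in the class itself that held for eight of ten or more of the steps. Left as it stands, this step's 41.3 kcal/mol at M06-2X/def2-TZVP lies 2.2 kcal/mol from its barrier at ωB97M-V/def2-TZVP; the class's median added gives a sum of 41.7 kcal/mol, 2.6 kcal/mol away: outside the allowance; on this step the median added makes the miss larger, not smaller. This step belongs to the 38 steps counted.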